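Which bonds have to be made and broken in the step `Cl[C:5]#[N+:2][O-:6].C[C:1](C)=[N:4]CC#N>>C[C:1]1(C)[O:6][N:2]=[C:5](Cl)[N:4]1CC#N`, and how high is its barrier? The step drawn here, read from left to right, is a 1,3-dipolar cycloaddition of a nitrile oxide to an imine. C5-N4 and O6-C1 form as new bonds. No bond is broken outright in the drawing: C5-N2 drops to a double bond, and N4-C1 drops to a single bond. The nitrile oxide `[O-:6][N+:2]#[C:5]Cl` is a linear chain in the drawing: C5 bears the chlorine and is triply bonded to the positively charged N2, which is joined to the negatively charged O6. The imine `C[C:1](C)=[N:4]CC#N` has its double bond between C1 and N4; C1 carries two methyl groups, and N4 carries a methylene group that ends in a cyano group. The product `C[C:1]1(C)[O:6][N:2]=[C:5](Cl)[N:4]1CC#N` holds a new ring of five atoms and no formal charges: C1 now bears O6 and N4, C5 bears chlorine, N2 and N4, and N4 is bound to three carbons. The geometries come from B3LYP-D3(BJ)/def2-SVP; the barriers, electronic energies in the gas phase, count from the separated molecules. +3.6 kcal/mol: by so much this step's barrier moves from B3LYP-D3(BJ)/def2-SVP, 2.2 kcal/mol, to B3LYP-D3(BJ)/def2-TZVP, 5.8 kcal/mol. The 72 steps of its class computed alike show +3.1 kcal/mol in the median for that change, eight of ten between +2.1 kcal/mol and +4.1 kcal/mol: this step lies inside that span. The barrier at B3LYP-D3(BJ)/def2-TZVP of a next step computed alike is estimated by its barrier at B3LYP-D3(BJ)/def2-SVP with the class's median added, give or take 1.0 kcal/mol: it held in eight of ten or more of these steps. This step's own barriers, 2.2 kcal/mol at B3LYP-D3(BJ)/def2-SVP and 5.8 kcal/mol at B3LYP-D3(BJ)/def2-TZVP, differ by 3.6 kcal/mol; with the median added the sum reads 5.3 kcal/mol and misses by 0.5 kcal/mol: within the allowance. The 72 steps counted include this step.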